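Question: in the reaction `c1ccc(-[c:4]2[cH:7][cH:2]o[cH:5]2)cc1.c1coc([CH:3]=[O:1])n1>>c1ccc([C:4]2=[CH:7][C@@H:2]3O[C@H:5]2[O:1][C@@H:3]3c2ncco2)cc1`, what happens to the barrier and to the transition state when the oxazol-2-yl group on C3 is exchanged for a difluoromethyl group, giving the partner `O=CC(F)F`?

Answer. Both reactions start from the furan `c1ccc(-[c:4]2[cH:7][cH:2]o[cH:5]2)cc1`. Its C2 and C5 are the two ring carbons bonded to the ring oxygen. C2 carries a hydrogen and has C7 as its neighbour, and C5 carries a hydrogen and has C4 as its neighbour. The phenyl group stands on C4, next to the reacting atom C5, and both members have it. The aldehyde of the oxazol-2-yl member is `c1coc([CH:3]=[O:1])n1`: C3 is the carbonyl carbon, O1 the carbonyl oxygen, and the ring is attached directly to C3. The one change sits on an atom that gains a bond. C2-C3 forms, C5-O1 forms, C3-O1, C2-C7 and C4-C5 drop to single bonds and C7-C4 rises to a double bond, which leaves C5 bonded to two oxygens.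

From these structures the forecaster reasoned that the difluoromethyl group would pull charge out of the carbonyl and make C3 more electrophilic. It expected this to come with no conjugation to give up as C3 turns tetrahedral. The forecaster thought that the oxazol-2-yl ring would lower the empty orbital of the carbonyl somewhat. It reasoned that this ring would also bring conjugation with the carbonyl in the aldehyde, and that this conjugation would be lost as C3 turns tetrahedral. From these points the forecaster expected the difluoromethyl member to have the lower barrier, with a definite gap to the oxazol-2-yl member.

Here the level is ωB97M-V/def2-TZVP//B3LYP-D3(BJ)/def2-SVP in the gas phase, energies are told in electronic energy and a barrier is measured from the separated molecules, save where something else is named. On the direction of the change, the blind forecast that the difluoromethyl member would have the lower barrier holds: the barrier in electronic energy above the separated molecules at ωB97M-V/def2-TZVP//B3LYP-D3(BJ)/def2-SVP in the gas phase for the oxazol-2-yl member, 19.7 kcal/mol, is higher than that for the difluoromethyl member, 15.7 kcal/mol. The blind forecast of 2.5 kcal/mol for the gap by which the difluoromethyl member would lie below the other, both barriers taken in electronic energy above the separated molecules at ωB97M-V/def2-TZVP//B3LYP-D3(BJ)/def2-SVP in the gas phase, came out 1.5 kcal/mol too small, which counts as a hit. Taken member against member in the calculation, the barrier in electronic energy above the separated molecules at ωB97M-V/def2-TZVP//B3LYP-D3(BJ)/def2-SVP in the gas phase of the oxazol-2-yl member lies 4.0 kcal/mol above that of the difluoromethyl member.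

Before the transition states are taken up, by bond order is meant the Wiberg bond order in the IAO basis, by charge the IAO charge, at B3LYP-D3(BJ)/def2-SVP. The varied group stands on C3. The bond to ask about next is C2-C3, which joins that carbon to the furan. C2-C3 at the transition state of the difluoromethyl member, 1.86 Å, is shorter than that bond at the transition state of the oxazol-2-yl member, 1.94 Å. The partner bond is C5-O1, which joins the carbonyl oxygen to the other end of the furan. C5-O1 at the transition state of the difluoromethyl member, 2.03 Å, is longer than that bond at the transition state of the oxazol-2-yl member, 1.90 Å. C2-C3 is further along than C5-O1 at the transition state of the difluoromethyl member. On the position along the path, the transition state is central in both members.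

The carbonyl oxygen carries a charge at both saddle points: the charge on O1 at the transition state of the oxazol-2-yl member, -0.46 e, is more positive than that at the transition state of the difluoromethyl member, -0.49 e. Among the carbons, the two members are about the same in the charge on C2, the charge on C5 and the charge on C3, all at the transition state. At the product end of the path, the reaction energy in electronic energy between the separate, relaxed molecules of the two sides at ωB97M-V/def2-TZVP//B3LYP-D3(BJ)/def2-SVP in the gas phase for the oxazol-2-yl member, -1.1 kcal/mol, is higher than that for the difluoromethyl member, -6.7 kcal/mol. A second pair of barriers stands beside the first: the barrier in electronic energy above the separated molecules at B3LYP-D3(BJ)/def2-SVP in the gas phase for the oxazol-2-yl member, 19.9 kcal/mol, is higher than that for the difluoromethyl member, 13.8 kcal/mol.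

Does the C5-O1 distance at the transition state go along with the barrier here?

In this pair the lower barrier in electronic energy above the separated molecules at ωB97M-V/def2-TZVP//B3LYP-D3(BJ)/def2-SVP in the gas phase goes with the longer C5-O1 distance at the transition state.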